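A: Here is the step as drawn: `c1(N(C(=O)Nc2ccc(C)cc2)C[CH:5]=[CH2:1])c(C(OC)=O)sc([c:2]1)CBr>>c1cc(ccc1C)NC(N1C[C@@H:5]([c:2]2c(sc(C(=O)OC)c12)CBr)[CH2:1])=O`. C2 is the radical centre on the thiophene ring. One neighbour bears the bromomethyl group and the other bears the urea nitrogen. The ester group sits on the next ring carbon, beside the sulfur.

B: And on the nitrogen?

A: The allyl group. Its methylene is joined to C5, and C5 is double-bonded to the terminal C1.

B: Which bonds change?

A: C5-C2 forms, and C1-C5 becomes single. The step is a closure of a five-membered ring by an aryl radical at an allyl group.

B: What would one expect from the structures alone?

A: The forecaster reasoned that an aryl-type radical would be very reactive and poorly stabilised. It expected an early transition state. The forecaster argued that the exocyclic angles of the thiophene would splay the two neighbouring ring positions apart and make the fused ring costly. It also expected a small entropic penalty for standing the allyl arm out of the ring plane. The forecaster judged that both costs would raise the barrier above a simple phenyl case. The forming bond should be long, though the fused geometry might tighten it slightly.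

B: How long is the forming bond in the calculation?

A: The optimised structure shows C5-C2 of length 2.27 Å at the transition state, with C1-C5 measuring 1.35 Å in the transition state. The forecast of 2.30 Å for C5-C2 lay 0.03 Å too long.

B: And the alkene bond on either side?

A: The two minima show C1-C5 measuring 1.33 Å at the path's reactant end and C1-C5 measuring 1.48 Å at the path's end. The new bond shows a C5-C2 separation of 1.51 Å at the product end.

B: How high does the barrier lie?

A: For the energies, gas-phase free energy (low modes treated after Grimme, 1 atm and 298 K) is meant, counted from the reactant-side minimum. The geometries and energies rest on a neural network potential, OrbMol v2. The calculation arrives at a barrier that comes to 2.4 kcal/mol. The blind guess of 7.5 kcal/mol for the barrier lay 5.1 kcal/mol too high. The barrier comes from a single starting conformer.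

B: And the step as a whole?

A: It comes with a reaction energy of -32.9 kcal/mol from one end of the path to the other. The potential approximates ωB97M-V/def2-TZVPD.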